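`N[C:1](=O)/[C:7](=[CH:3]/OO)[NH2:2]`

Question: how does the carboxamide carbon C1 of `N[C:1](=O)/[C:7]([NH2:2])=[CH:3]/OO` pass from C7 to C3, where on the path does the transition state lie, and how high is the barrier?

Start from what is drawn. The labelled reaction is `N[C:1](=O)/[C:7](=[CH:3]/OO)[NH2:2]>>N[C:1](=O)[CH:3](OO)[C-:7]=[NH2+:2]`. In the reactant, C7 carries three things: the carboxamide carbon C1, the amino nitrogen N2, and a double bond to C3. C3 bears one hydrogen and the hydroperoxy group. In the product, C1 sits on C3, which now has four single bonds, while C7 is left with only two neighbours, C3 and N2, and is drawn with a negative formal charge beside a positively charged N2. So C1-C3 forms and C1-C7 breaks. As drawn, C7-C3 drops to a single bond and C7-N2 rises to a double bond. The reacting atoms C1, C7 and C3 form a ring of three atoms at the transition state.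

What would one expect from these structures alone? The forecaster reasoned that the two-coordinate C7 of the product is a strongly destabilised centre, so that the transition state should look like this costly product and come late. It thought that the migrating carbon would lean across toward C3 in a bridged arrangement. The forecaster argued that the molecule would avoid letting go of C7 until the new link to C3 had taken hold, so that the forming bond was expected to move ahead of the breaking one. To the forecaster nothing in the structures hinted at a hidden intermediate, so the path should run through one saddle point only. The forecaster judged that giving up a carbon-carbon single bond for a charge-separated product should be costly, with the amino group expected to offer some relief.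

Now follow the path. Two conventions come in here: barriers are counted from the minimum at the reactant end of the path; unless something else is named they are given in electronic energy, in the gas phase, at B3LYP-D3(BJ)/def2-SVP. Also, by bond order is meant the Wiberg bond order in the IAO basis, by charge the IAO charge.

The place to look at the start of the stretch is the triangle of C1, C7 and C3, with its two existing sides and its one open side. In the calculation, 1% into the stretch of the path in which the bonds change, the electronic energy at B3LYP-D3(BJ)/def2-SVP in the gas phase stands at 35.1 kcal/mol above the minimum at the reactant end of the path; C1-C3 is 2.20 Å long (bond order 0.08), C1-C7 is 1.50 Å long (0.95).

Next, look at the same two distances at the top of the profile. There, 58% into that stretch the energy stands at 57.0 kcal/mol; C1-C3 is 1.80 Å long (bond order 0.48), C1-C7 is 1.77 Å long (0.54).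

Where does the saddle point lie among the bond changes? On its position, the blind forecast that the transition state would be late does not hold: judged by how far the bond changes have come, the transition state is central.

Do the two carbon-carbon bonds change one after the other? C1-C3 is half changed at 57% of the stretch of the path in which the bonds change, and C1-C7 is half changed at 61% of that stretch. As to the sequence, the blind forecast that C1-C3 would change before C1-C7 along the path stays open: the calculation does not settle it.

Is there any further stage along the way? The forecast that the path would run in one stage holds: the path runs in one stage.

How high is the climb? The path's own top corresponds to a barrier in electronic energy above the minimum at the reactant end of the path at B3LYP-D3(BJ)/def2-SVP in the gas phase that comes to 57.0 kcal/mol. A single-point energy on the same geometries yields a barrier in electronic energy above the minimum at the reactant end of the path at ωB97M-V/def2-TZVP//B3LYP-D3(BJ)/def2-SVP in the gas phase that comes to 55.3 kcal/mol. For the height itself, the blind forecast of 52.0 kcal/mol for the barrier in electronic energy above the minimum at the reactant end of the path at B3LYP-D3(BJ)/def2-SVP in the gas phase was 5.0 kcal/mol too low.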